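`O=C[C@H:4]1[CH2:5][C:7](=O)[O:9]1>>O=C[CH:4]=[CH2:5].O=[C:7]=[O:9]`

`O=[C:7]1[CH2:5][C@H:4](c2ccc(Br)cc2)[O:9]1>>O=[C:7]=[O:9].Brc1ccc([CH:4]=[CH2:5])cc1`

The pair shown is made of two reactions of a single class: from left to right as drawn, a loss of carbon dioxide from a beta-lactone ([2+2] cycloreversion to an alkene) each time.

Both reactions begin from the same kind of ring, a four-membered lactone. In the formyl member and in the 4-bromophenyl member alike, the ring atoms are C4, C5, C7 and O9: C4 is bonded to C5 and O9, C7 to C5 and O9, and C7 is the lactone carbonyl carbon. On the left-hand side of each reaction stands this one molecule, and on the right-hand side stand two molecules. One of them is carbon dioxide, made up of C7, O9 and the carbonyl oxygen on C7. The other is an alkene with C4 and C5 as its double-bonded carbons. Two ring bonds are gone on the right-hand side: C5-C7 and C4-O9. The right-hand side has a double bond between C4 and C5 and a double bond between C7 and O9, and the left-hand side has single bonds at both places. The one group changed is the substituent on C4: the formyl member carries a formyl group there, and the 4-bromophenyl member a 4-bromophenyl group. On each side this group sits directly on an atom whose bonds change: on the ring carbon C4 on the left-hand side, and on the alkene carbon C4 on the right-hand side.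

Right-hand side less left-hand side, taken between the separate, relaxed molecules of the two sides: that is either member's reaction energy; which member has the lower, that is the more negative, reaction energy is said only for differences above 1.0 kcal/mol; reactants and products keep the structures optimised at B3LYP-D3(BJ)/def2-SVP, where their harmonic frequencies are computed as well; the four reaction energies are computed at B3LYP-D3(BJ)/def2-SVP for the gas phase; in the free energies the temperature is 298.15 K and each molecule is an ideal gas at 1 atm; both reactions split one molecule into two; the entropy gained with the new free motion enters only the free energy, with a minus sign. The reaction energies in electronic energy are -15.3 kcal/mol (the formyl member) and -11.7 kcal/mol (the 4-bromophenyl member); the formyl member's reaction energy is the lower of the two, by 3.6 kcal/mol. In free energy the reaction energy of the formyl member is -28.1 kcal/mol and that of the 4-bromophenyl member -25.1 kcal/mol; the formyl member's reaction energy is the lower of the two, by 3.0 kcal/mol. The difference, the 4-bromophenyl member's reaction energy less the formyl member's, is itself a reaction energy: that of a formal exchange, the 4-bromophenyl member's reaction run forwards and the formyl member's run backwards. As the kind of energy changes, the formyl member's reaction energy shifts by -12.8 kcal/mol, the 4-bromophenyl member's by -13.4 kcal/mol; the difference between the two changes by 0.6 kcal/mol, from +3.6 kcal/mol to +3.0 kcal/mol. Within the class (196 counted pairs from 106 reactions), signs aside, the median is 13.7 kcal/mol for a reaction energy's shift and 0.4 kcal/mol for a difference's change, and 0.7 kcal/mol bounds the change in eight pairs out of ten; of 140 pairs with a lower member in electronic energy, that member is still the lower in free energy in 133, the other one in none, and the call is too close in 7; this pair is part of that count. Looking ahead to the next pair of this class, the difference in electronic energy serves as the estimate in free energy, to within 0.7 kcal/mol eight times out of ten; the lower member stays the lower in 133 of 140 pairs that can be ranked; the 0.4 kcal/mol of a difference compares with 13.7 kcal/mol for a reaction energy on its own: at least double; what is measured is the change of the kind of energy, not the error of the harmonic treatment. Carried over unchanged, this pair's difference would be off by 0.6 kcal/mol, within the 0.7 kcal/mol allowed; in electronic energy as in free energy, the lower reaction energy belongs to the formyl member.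

How often such an estimate holds was counted on some computed cases of the class; for further cases it may hold less often.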